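Begin with the one change between these two structures: `C#CC(C)(C)OC(=O)OC` and `C#CC(C)(C)CC(=O)OC`. Read them from the left and you meet the same terminal triple bond and the same carbon with two methyl groups. Then, where the methoxycarbonyloxy member has an oxygen, the (methoxycarbonyl)methyl member has a methylene, and the rest of the chain is identical. One linking atom has been swapped.

What do these molecules do? Each meets the same carbene, `Cl[C]Cl`. Here is the reaction of the methoxycarbonyloxy member: `[Cl:2][C:4][Cl:9].COC(=O)OC(C)(C)[C:1]#[CH:3]>>COC(=O)OC(C)(C)[C:1]1=[CH:3][C:4]1([Cl:2])[Cl:9]`. Which bonds change? C4 bonds to both ends of the triple bond: C4-C3 forms and C4-C1 forms. C3-C1, a triple bond in the alkyne, is a double bond in the product. Each product is drawn with a three-membered ring, and `COC(=O)CC(C)(C)C1=CC1(Cl)Cl` is the one of the (methoxycarbonyl)methyl member.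

Now, where does the swapped atom sit? C3 carries a hydrogen. C1 carries the carbon with the two methyl groups, and that carbon carries the swapped atom. You are two bonds away from C1, on no reacting atom and next to none. That leaves you with open questions. Does a swap in that position touch the barrier at all? Does it reach C4-C1 and C4-C3 alike? Does it alter the charge on the two alkyne carbons?

Take the barrier. The setting, unless another is named: electronic energy, ωB97M-V/def2-TZVP//B3LYP-D3(BJ)/def2-SVP, the gas phase, with a barrier measured from the separated molecules. Across the pair, in the calculation, from the methoxycarbonyloxy member to the (methoxycarbonyl)methyl member the barrier in electronic energy above the separated molecules at ωB97M-V/def2-TZVP//B3LYP-D3(BJ)/def2-SVP in the gas phase goes down by 1.7 kcal/mol, from 3.0 kcal/mol to 1.3 kcal/mol.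

Now look at each transition state. By bond order is meant the Wiberg bond order in the IAO basis, by charge the IAO charge, at B3LYP-D3(BJ)/def2-SVP. Where on the path does the saddle point sit? The transition state is early in both members. The swapped atom lies on the C1 side of the alkyne. The bond to ask about is C4-C1, then C4-C3. The two members are about the same in the mean share of their change in bond order that the two forming bonds have made, the charge on C4 and the synchronicity, all at the transition state. And how do these two bonds stand against each other in the methylene case? C4-C1 and C4-C3 are about equally far along at the transition state of the (methoxycarbonyl)methyl member.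

What about the alkyne carbons themselves? The saddle point of the oxygen case carries a charge of -0.16 e on C3 at the transition state of the methoxycarbonyloxy member and a charge of 0.02 e on C1. Turn to the other case, whose saddle point carries a charge of -0.18 e on C3 at the transition state of the (methoxycarbonyl)methyl member and a charge of 0.04 e on C1.

And where does the step end? The reaction energy in electronic energy between the separate, relaxed molecules of the two sides at ωB97M-V/def2-TZVP//B3LYP-D3(BJ)/def2-SVP in the gas phase for the methoxycarbonyloxy member, -69.2 kcal/mol, and that for the (methoxycarbonyl)methyl member, -69.7 kcal/mol, are about the same.

Now a second look at the barrier: the barrier in electronic energy above the separated molecules at B3LYP-D3(BJ)/def2-SVP in the gas phase for the methoxycarbonyloxy member, -1.9 kcal/mol, is higher than that for the (methoxycarbonyl)methyl member, -4.0 kcal/mol.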